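Question: how does the addition `C=CC[N+:1](=[CH2:5])[O-:6].C/[CH:7]=[CH:3]/[N+](=O)[O-]>>C=CC[N:1]1[CH2:5][C@H:7](C)[C@@H:3]([N+](=O)[O-])[O:6]1` run along its computed path, where does the transition state lie, and in what order do the two new bonds appear?

Begin at the reactant end, with the two molecules still as drawn. The first is `C=CC[N+:1](=[CH2:5])[O-:6]`. In it N1 bears a formal positive charge, an allyl group, a double bond to the methylene carbon C5 and a single bond to O6, which bears the formal negative charge. The second is `C/[CH:7]=[CH:3]/[N+](=O)[O-]`. In it C7 bears the methyl group, C3 bears the nitro group, and the two carbons are joined by a double bond.

The product `C=CC[N:1]1[CH2:5][C@H:7](C)[C@@H:3]([N+](=O)[O-])[O:6]1` holds a ring of five atoms, made up of N1, C5, C7, C3 and O6. Reading the drawn structures against each other gives the list of changes. C5-C7 forms. O6-C3 forms. C5-N1 drops to a single bond. C7-C3 drops to a single bond. The formal charges on N1 and O6 are gone in the product, while the nitro group, the methyl group and the allyl group stay as they were. The reacting atoms form a ring of five atoms at the transition state, and its shape is endo.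

Three things are open. Where on the path does the transition state lie? How high is it? Do the two new bonds appear together or one after the other?

Two conventions are needed to follow the path. For the energies, the level is B3LYP-D3(BJ)/def2-SVP in the gas phase and the energies are given in electronic energy, unless something else is named; a barrier is counted from the complex of the two partners. For the bonds, the bond orders are of Wiberg's kind, in the IAO basis and the charges are IAO charges.

The place to look is the top of the energy profile, and there the two contacts that close the ring, the carbon-carbon one and the oxygen-carbon one. In the calculation, at 48% of the stretch of the path in which the bonds change the electronic energy at B3LYP-D3(BJ)/def2-SVP in the gas phase is 13.6 kcal/mol above the complex of the two partners, with C5-C7 at 2.04 Å (bond order 0.48), O6-C3 at 2.20 Å (0.29). This point is the saddle point, and the climb to it comes out as a barrier of 13.6 kcal/mol in electronic energy above the complex of the two partners at B3LYP-D3(BJ)/def2-SVP in the gas phase. A single-point energy on the same geometries yields a barrier of 16.9 kcal/mol in electronic energy above the complex of the two partners at ωB97M-V/def2-TZVP//B3LYP-D3(BJ)/def2-SVP in the gas phase.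

Next, look beyond the top, on the product side, and again at the same two contacts and at the energy. There, at 74% of the stretch of the path in which the bonds change the electronic energy at B3LYP-D3(BJ)/def2-SVP in the gas phase is 3.5 kcal/mol above the complex of the two partners, with C5-C7 at 1.64 Å (bond order 0.87), O6-C3 at 1.92 Å (0.58).

What remains is the question of sequence. Which of the two new bonds changes ahead of the other? Over the whole course, along the path O6-C3 lags behind C5-C7.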